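`Clc1cccc([C:5]([O:1][CH2:9][C:7]#[CH:4])=[CH2:2])c1`

C5 carries three groups: an aryl ring with a chlorine meta to C5, the oxygen O1 and, by a double bond, the methylene end C2. On its other side O1 is joined to the methylene carbon C9, and C9 is joined to C7, whose triple bond runs to the terminal carbon C4. The reaction as drawn is `Clc1cccc([C:5]([O:1][CH2:9][C:7]#[CH:4])=[CH2:2])c1>>Clc1cccc([C:5](=[O:1])[CH2:2][CH:4]=[C:7]=[CH2:9])c1`. As drawn, from left to right, this step is a propargyl Claisen-type [3,3]-sigmatropic rearrangement to an allene.

C2-C4 forms and O1-C9 breaks. C5-O1 rises to a double bond, and C2-C5 drops to a single bond. C9-C7 rises to a double bond and the triple bond C7-C4 becomes a double bond, so C4, C7 and C9 make up the allene of the drawn ketone. At the transition state the reacting atoms O1, C9, C7, C4, C2 and C5 form a ring of six atoms.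

From the structures one would expect a single concerted event through one transition state. The forecaster reasoned that the aryl ring and the meta chlorine should stabilise partial charges at C5 and O1, and it inferred a loose arrangement with O1-C9 already stretched while C2 and C4 were still far apart. The forecaster argued that the linear alkyne at C4 would resist bending toward C2. It concluded that O1-C9 would change earlier along the path than C2-C4. The forecaster judged that the transition state should sit roughly midway because the step should be quite exothermic yet should still need bond reorganisation within the cyclic array. The forecaster expected aryl conjugation to lower the barrier a little.

The level is B3LYP-D3(BJ)/def2-SVP in the gas phase and the energies are given in electronic energy, unless something else is named; a barrier is counted from the minimum at the reactant end of the path. By bond order is meant the Wiberg bond order in the IAO basis. For the distance C2-C4 and the bond O1-C9, at 2% of the stretch of the path in which the bonds change the electronic energy at B3LYP-D3(BJ)/def2-SVP in the gas phase is 12.8 kcal/mol above the minimum at the reactant end of the path, with C2-C4 at 2.62 Å (bond order 0.06), O1-C9 at 1.47 Å (0.88).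

Where does the transition state lie? The transition state lies at 39% of the stretch of the path in which the bonds change. The blind forecast that the transition state would be central does not hold: judged by how far the bond changes have come at the transition state, 35% on average (under 40% early, over 60% late), the transition state is early; the per cent of the stretch says where it lies on the way, which is another measure.

The calculation gives a barrier in electronic energy above the minimum at the reactant end of the path at ωB97M-V/def2-TZVP//B3LYP-D3(BJ)/def2-SVP in the gas phase that comes to 27.4 kcal/mol. The path's own profile has a barrier in electronic energy above the minimum at the reactant end of the path at B3LYP-D3(BJ)/def2-SVP in the gas phase that comes to 22.1 kcal/mol. The blind forecast of 28.0 kcal/mol for the barrier in electronic energy above the minimum at the reactant end of the path at B3LYP-D3(BJ)/def2-SVP in the gas phase lies 5.9 kcal/mol over the calculated value. As for the course of the path, the blind forecast that the path would run in one stage holds: the path runs in one stage.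

For the new bond C2-C4, C2-C4 is half changed at 44% of the stretch of the path in which the bonds change; for O1-C9, O1-C9 is half changed at 52% of that stretch. The blind forecast that O1-C9 would change before C2-C4 along the path has the numbers leaning against it: they put C2-C4 ahead, though not by enough on every measure for a firm call.

Then, for C2-C4 and O1-C9, at 49% of the stretch of the path in which the bonds change the electronic energy at B3LYP-D3(BJ)/def2-SVP in the gas phase is 20.3 kcal/mol above the minimum at the reactant end of the path, with C2-C4 at 1.93 Å (bond order 0.58), O1-C9 at 1.73 Å (0.52). The point at 49% of that stretch is not the path's end: its energy stands 49.8 kcal/mol above the minimum at the product end of the path. The step has a reaction energy of -29.5 kcal/mol in electronic energy between the minima at the two ends of the path at B3LYP-D3(BJ)/def2-SVP in the gas phase.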